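Bonds to make, read off `Fc1ccc([C:7]#[N+:1][CH2-:4])cc1.c1cc(C[C:3]#[CH:6])co1>>Fc1ccc([C:7]2=[N:1][CH2:4][CH:6]=[C:3]2Cc2ccoc2)cc1`: C7-C3 and C4-C6. No bond breaks outright in the drawing, and no hydrogen moves. C3-C6 is drawn triple in `C#CCc1ccoc1` and double in `Fc1ccc(C2=NCC=C2Cc2ccoc2)cc1`, and C7-N1 also goes from triple to double.

Note to self, walk the atoms. In `[CH2-:4][N+:1]#[C:7]c1ccc(F)cc1`, C7 carries the fluorophenyl ring and is joined to N1, and N1 is joined to the methylene end C4. N1 has a formal plus charge and C4 a formal minus charge. In the alkyne, C6 is the terminal carbon with its one hydrogen, and C3 bears the methylene link to the furan ring. C7 pairs with C3 and C4 pairs with C6, so the new ring has five atoms: C7, N1, C4, C6, C3. The formal charges on N1 and C4 are gone in the drawn product. C4 now stands between N1 and C6, still with two hydrogens, and the fluorophenyl ring and the furan-bearing methylene group sit on neighbouring ring atoms.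

The step drawn here, read from left to right, is a 1,3-dipolar cycloaddition of a nitrile ylide to an alkyne.

Open questions for these notes: how high is the saddle point above the separated molecules, what is the reaction energy, and how far do those numbers differ from level to level?

Keep in mind where the structures come from: the saddle point and the minima on both sides were optimised at B3LYP-D3(BJ)/def2-SVP, and each other level here is a single point on that set of geometries.

The setting, unless another is named: electronic energy, B3LYP-D3(BJ)/def2-SVP, the gas phase; a barrier is measured from the separated molecules.

The calculation finds a barrier of 3.7 kcal/mol in electronic energy above the separated molecules at B3LYP-D3(BJ)/def2-SVP in the gas phase. The whole step comes with a reaction energy of -92.2 kcal/mol in electronic energy between the separate, relaxed molecules of the two sides at B3LYP-D3(BJ)/def2-SVP in the gas phase.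

Now the single points, one level at a time, starting with M06-2X/6-31G(d). For the saddle point, the entry is a barrier of 5.5 kcal/mol in electronic energy above the separated molecules at M06-2X/6-31G(d)//B3LYP-D3(BJ)/def2-SVP in the gas phase. The step as a whole carries a reaction energy of -97.6 kcal/mol in electronic energy between the separate, relaxed molecules of the two sides at M06-2X/6-31G(d)//B3LYP-D3(BJ)/def2-SVP in the gas phase. Against the level of the geometries, in electronic energy in the gas phase, the change from B3LYP-D3(BJ)/def2-SVP to M06-2X/6-31G(d)//B3LYP-D3(BJ)/def2-SVP raises the barrier, counted from the separated molecules, by 1.8 kcal/mol.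

The remaining level in these notes is ωB97M-V/def2-TZVP. The saddle point now stands at a barrier of 7.2 kcal/mol in electronic energy above the separated molecules at ωB97M-V/def2-TZVP//B3LYP-D3(BJ)/def2-SVP in the gas phase. For the two sides, write down a reaction energy of -94.8 kcal/mol in electronic energy between the separate, relaxed molecules of the two sides at ωB97M-V/def2-TZVP//B3LYP-D3(BJ)/def2-SVP in the gas phase. Against the level of the geometries again, in electronic energy in the gas phase, the change from B3LYP-D3(BJ)/def2-SVP to ωB97M-V/def2-TZVP//B3LYP-D3(BJ)/def2-SVP raises the barrier, counted from the separated molecules, by 3.5 kcal/mol.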